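`C[C@@H:3]1[CH2:9][C:5](c2ccncc2)=[N:7]1>>C/[CH:3]=[N:7]/[C:5](c1ccncc1)=[CH2:9]`

`C[C@@H:3]1[CH2:9][C:5](CC#N)=[N:7]1>>C/[CH:3]=[N:7]/[C:5](CC#N)=[CH2:9]`

Taken from left to right as drawn, the one reaction is a four-electron ring opening of a 1-azetine and so is the other.

Common to both reactions is a reacting frame of four atoms. On the left-hand side, C3, C9, C5 and N7 form a four-membered ring: C3 carries a methyl group and one hydrogen, C9 is a methylene, and a double bond joins C5 to N7. On the right-hand side stands an open chain, with these four atoms in the order C3, N7, C5, C9 and a methylene end at C9. C9-C3 is lost, so the ring is open. N7-C3 rises to a double bond, C9-C5 rises to a double bond, and C5-N7 drops to a single bond.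

The one group changed from member to member is the group on C5. In the 4-pyridyl member it is a pyridine ring, bound to C5 through the ring carbon opposite the ring nitrogen. In the cyanomethyl member it is a methylene bearing a cyano group, bound to C5 through that methylene carbon. On each side of both reactions the group stands on C5, an atom whose bonds change. The ring nitrogen of the 4-pyridyl member and the cyano group of the cyanomethyl member stand further off, beyond the atom bound to C5.

Only the kind of energy changes; level and medium stay B3LYP-D3(BJ)/def2-SVP and the gas phase; two reaction energies within 1.0 kcal/mol of each other are too close to call; otherwise the more negative one is named as the lower; the same structures, optimised at B3LYP-D3(BJ)/def2-SVP, are used for both kinds of energy, and the harmonic frequencies come from that level; for both members the reaction energy is taken between the reactant and the product, each at its lowest located minimum, right-hand side less left-hand side; each free energy is that of ideal gases at 1 atm and 298.15 K.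

The 4-pyridyl member has a reaction energy of -5.5 kcal/mol in electronic energy, the cyanomethyl member one of -7.5 kcal/mol, so that the cyanomethyl member lies 2.0 kcal/mol lower.

The 4-pyridyl member's reaction energy in free energy amounts to -7.3 kcal/mol, the cyanomethyl member's to -9.0 kcal/mol: the cyanomethyl member is lower in reaction energy by 1.7 kcal/mol.

Run the cyanomethyl member's reaction forwards and the 4-pyridyl member's backwards, on paper: the energy of that exchange is the cyanomethyl member's reaction energy less the 4-pyridyl member's.

Between electronic energy and free energy the shifts in reaction energy are -1.8 kcal/mol for the 4-pyridyl member, -1.5 kcal/mol for the cyanomethyl member; the difference between the two changes by 0.3 kcal/mol, from -2.0 kcal/mol to -1.7 kcal/mol.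

For 313 pairs from 264 reactions of the class, the median sizes are 1.5 kcal/mol for the shift of a reaction energy and 0.4 kcal/mol for the change of a difference; in eight pairs out of ten the change stays at 1.0 kcal/mol or less; 232 pairs can be ranked in electronic energy, and in free energy the ranking is unchanged in 198, reversed in none and lost, as too close, in 34; this pair is part of that count.

For one more pair from the class, the difference in electronic energy is kept as the estimate in free energy, with 1.0 kcal/mol either way covering eight cases out of ten; in 198 of the 232 ranked pairs the lower member stays the same; the 0.4 kcal/mol of a difference compares with 1.5 kcal/mol for a reaction energy on its own: at least double; the counts compare one setting with the other and give no verdict on the harmonic treatment.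

This pair: a change of 0.3 kcal/mol in the difference, within the 1.0 kcal/mol that covers eight pairs in ten; the ranking is the same both times: the cyanomethyl member lies lower in electronic energy and in free energy.

How often such an estimate holds was counted on some computed cases of the class; for further cases it may hold less often.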